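Student: How high is the barrier when the formyl group of `N#CC(=O)C=O` moves over to the nitrogen, and how close could a guess from the drawing alone come?

Let us begin with what the forecaster could see, and what not. It had the two drawn structures, `O=[CH:9][C:1](=O)[C:6]#[N:7]` and `O=[CH:9][N:7]=[C:6]=[C:1]=O`, the list of bonds that change, the method and the medium. It had no energy, no distance and no charge from the calculation. Everything it said had to come from the connectivity.

Read the drawing yourself. In the starting molecule the formyl carbon C9 is bonded to the carbonyl carbon C1, and C1 carries the cyano group made of C6 and N7. In the product the formyl group sits on N7. So C9-C1 breaks and C9-N7 forms. The atoms C9, C1, C6 and N7 close a ring of four atoms at the transition state, and the migrating carbon is held by both of its partners there. The product is drawn as a chain of cumulated double bonds running from N7 through C6 and C1 to the oxygen.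

Now the forecast. The forecaster reasoned that a four-membered cyclic array would be costly to reach. It argued that the migrating carbon would have to bridge two ends that the cyano group holds rigidly apart. In the forecaster's view the nitrogen of a cyano group should be a poor nucleophile, and the migrating group was thought to offer no lone pair that could ease the transfer. The forecaster thought that the formyl carbonyl might take up some electron density in the bridging arrangement, and it reasoned that this would help only somewhat. From all this it expected a very high barrier. The forecaster judged the cumulated product to be poorer in energy than the starting acyl cyanide. It therefore expected a late transition state, in which the new bond to nitrogen would already be fairly well made and the old carbon-carbon bond would be substantially stretched. Its two guessed distances were chosen to suit that idea.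

Then the calculation, geometry before energy. As a reference, it gives C9-C1 measuring 1.53 Å at the reactant end of the path, and the new bond ends as C9-N7 measuring 1.42 Å at the product end of the path. At the saddle point it finds C9-N7 at 1.87 Å and C9-C1 at 2.07 Å at the transition state. As for the course of the path, along the path the bonds change in one stage.

How far has each bond come at that point? A word on the measures: the charges are IAO charges and the bond orders are of Wiberg's kind, in the IAO basis, at B3LYP-D3(BJ)/def2-SVP. By that count, C9-N7 stands at 39% of its change in bond order at the transition state, and C9-C1 stands at 65% of its change in bond order. Over both bonds, on average the two forming and breaking bonds stand at 52% of their change in bond order. The charges say where the electrons go during the migration. The calculation puts -0.14 e on N7 at the reactant end of the path, and then -0.26 e on N7 at the transition state. For the migrating carbon it gives 0.23 e on C9 at the reactant end of the path, and then 0.31 e on C9 at the transition state.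

Now your question about the height can be taken up. One convention holds throughout: unless something else is named, an energy here is an electronic energy at M06-2X/def2-TZVP on geometries from B3LYP-D3(BJ)/def2-SVP in the gas phase, and a barrier is counted from the minimum at the reactant end of the path. The calculation gives a 64.0 kcal/mol barrier in electronic energy above the minimum at the reactant end of the path at M06-2X/def2-TZVP//B3LYP-D3(BJ)/def2-SVP in the gas phase. For the whole step it gives a reaction energy of 35.1 kcal/mol in electronic energy between the minima at the two ends of the path at M06-2X/def2-TZVP//B3LYP-D3(BJ)/def2-SVP in the gas phase.

That leaves the guesses, one at a time. On the forming bond: the blind forecast of 1.85 Å for C9-N7 at the transition state came out 0.02 Å too short, which counts as a hit. On the breaking bond: the forecast of 2.05 Å for C9-C1 came out 0.02 Å too short, which counts as a hit. On the place of the saddle point along the path: the blind forecast that the transition state would be late does not hold: this is a central transition state. On the height: the blind forecast of 52.0 kcal/mol for the barrier in electronic energy above the minimum at the reactant end of the path at M06-2X/def2-TZVP//B3LYP-D3(BJ)/def2-SVP in the gas phase came out 12.0 kcal/mol too low.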